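The bonds to be made, and those that change their order, carry the atom labels of the reaction `[cH:3]1[cH:10][n:5][n:4][cH:11][n:8]1.CO/[CH:1]=[CH:7]/C#N>>CO[C@@H:1]1[C@H:11]2[N:4]=[N:5][C@H:10]([CH:3]=[N:8]2)[C@H:7]1C#N`. The step drawn here, read from left to right, is a Diels-Alder reaction of an azine with an alkene. Two bonds form, C10-C7 and C11-C1; the remaining changes are changes of order. The azine `[cH:3]1[cH:10][n:5][n:4][cH:11][n:8]1` is a six-membered ring of three carbon and three nitrogen atoms, running C3, C10, N5, N4, C11, N8 and back to C3. N5 and N4 are directly bonded, N8 stands between C11 and C3, and each of the three ring carbons bears one hydrogen. The two reacting ring carbons, C10 and C11, are linked along one path by N5 and N4 and along the other by C3 and N8. The alkene `CO/[CH:1]=[CH:7]/C#N` has the double bond C7-C1, with a methoxy group and one hydrogen on C1, and a cyano group and one hydrogen on C7; the methoxy and cyano groups are drawn trans. C7 bonds to C10, and C1 bonds to C11. C7-C1 drops to a single bond. In the ring, C10-N5, N4-C11, C3-C10 and C11-N8 each drop to a single bond, whereas N5-N4 and C3-N8 each rise to a double bond. The product `CO[C@@H:1]1[C@@H:11]2[N:8]=[CH:3][C@@H:10]([N:5]=[N:4]2)[C@H:7]1C#N` is a bicycle: C10 and C11 are its bridgeheads, each bearing one hydrogen, and three two-atom bridges join them, namely N5-N4, C3-N8 and C7-C1. All three nitrogen atoms remain in the product, and C1 and C7 keep their methoxy and cyano groups. Geometries from B3LYP-D3(BJ)/def2-SVP; on them electronic energies in the gas phase, barriers from the separated molecules. Between B3LYP/def2-SVP and B3LYP-D3(BJ)/def2-SVP this step's barrier moves by -9.7 kcal/mol: from 36.6 kcal/mol to 26.9 kcal/mol. Over 221 steps of the class, computed alike, that change has a median of -10.9 kcal/mol; its middle eight tenths run from -12.2 kcal/mol to -9.5 kcal/mol: this step lies inside that span. What to allow for on a next step of this class computed alike: 1.4 kcal/mol around the barrier at B3LYP/def2-SVP with the class's median added, as in eight of ten or more of these steps. For this step the sum is 25.7 kcal/mol and the barrier at B3LYP-D3(BJ)/def2-SVP 26.9 kcal/mol: 1.2 kcal/mol apart, within the allowance.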